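Student: What is bonded to what on each side of this step, and which bonds change?

Tutor: Take the drawing first, `c1cc([C:3](=[O:4])[SiH3:5])ccn1>>c1cc([C:3][O:4][SiH3:5])ccn1`. On the left, C3 bears three groups: the pyridine ring, joined at the carbon opposite the ring nitrogen; O4, by a double bond; and Si5, which carries three hydrogens. The step drawn here, read from left to right, is a 1,2-shift of silicon from carbon to oxygen in an acylsilane. The left-hand molecule is a carbonyl compound whose carbonyl carbon, C3, is bonded directly to silicon. The right-hand molecule is a carbene: C3 is drawn with two bonds and no hydrogen, one to the ring and one to O4, and O4 links C3 to Si5. Si5 passes from C3 to O4: Si5-O4 is the new bond, and Si5-C3 is lost. C3-O4 drops to a single bond. Neither side carries a formal charge. All energies are electronic energies in the gas phase; reaction energies are differences between the reactant and the product, each at its lowest located minimum; the geometries come from B3LYP-D3(BJ)/def2-SVP and stay the same at both levels. For this step the calculation gives a reaction energy of 26.3 kcal/mol at M06-2X/def2-TZVP and of 27.0 kcal/mol at ωB97M-V/def2-TZVP; that is a shift of +0.7 kcal/mol. Within the class, over 105 counted steps, shifts run from +0.3 kcal/mol to +0.8 kcal/mol in eight cases of ten, with a median of +0.6 kcal/mol; this step, one of those counted, lies inside that span. For a further step in this class, add 0.6 kcal/mol to the value at M06-2X/def2-TZVP, and the result estimates that step's reaction energy at ωB97M-V/def2-TZVP, with a margin of 0.3 kcal/mol, as far as that span reaches from the median; such a margin covers the move from one level to the other and says nothing of the error left at the second. For this step the rule yields 26.3 kcal/mol plus 0.6 kcal/mol, that is 26.9 kcal/mol; the value computed at ωB97M-V/def2-TZVP is 27.0 kcal/mol, a gap of 0.1 kcal/mol, inside the margin.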